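Notes to self on the fragmentation `[H]/N=[CH:3]\[C:7](=N\[H])[CH:5](C)[CH:2]=O>>C[CH:5]=[C:7]=N.[H]/N=[CH:3]\[CH:2]=O`. Start with what sits where in `[H]/N=[CH:3]\[C:7](=N\[H])[CH:5](C)[CH:2]=O`. C5 is the carbon that carries the methyl group, and it is bonded to the formyl carbon C2 on one side and to C7 on the other. C7 is an imine carbon with its own nitrogen. Its other carbon neighbour is C3, a second imine carbon that bears one hydrogen. So the chain runs C3, C7, C5, C2, with a nitrogen or oxygen double bond hanging on three of these four atoms.

What must happen, read off the products: C5-C2 breaks, C7-C3 breaks, and C2-C3 forms. That leaves `C[CH:5]=[C:7]=N`, where C5-C7 rises to a double bond, and `[H]/N=C\C=O`, where the formyl group is attached directly to the imine carbon. The reacting atoms form a ring of four atoms at the transition state.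

Now what one would expect with no numbers at hand. The forecaster reasoned that a four-centre rearrangement has no favourable orbital pathway and asks for heavy bond reorganisation all at once, so that the barrier should be very high. The forecaster thought the two imine groups and the methyl group would give some help, but that this could not bring the barrier to an ordinary value. On the sequence, the forecaster pictured the formyl group as the mobile part, since acyl-type carbons were thought to bridge readily between neighbouring carbons. It therefore expected C5-C2 to loosen ahead of C7-C3, with the cleavage that releases the ketenimine coming afterwards. The path was expected to run in two stages, the formyl shift and then the final cleavage. The transition state should be central, the forecaster argued, since loss of conjugation would be partly made up by new conjugation in the imine-aldehyde.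

On to the computed path. Conventions, so I do not forget them: what follows is electronic energy at B3LYP-D3(BJ)/def2-SVP in the gas phase wherever nothing else is named, with each barrier counted from the minimum at the reactant end of the path. Also, the bond orders are of Wiberg's kind, in the IAO basis.

The place to look is the top of the climb, where all three changing bonds of the four-atom ring can be checked side by side: at 50% of the stretch of the path in which the bonds change the electronic energy at B3LYP-D3(BJ)/def2-SVP in the gas phase is 84.4 kcal/mol above the minimum at the reactant end of the path, with C2-C3 at 1.81 Å (bond order 0.58), C5-C2 at 1.62 Å (0.79), C7-C3 at 2.21 Å (0.24). As for where the saddle point itself lies, the transition state comes at 51% of the stretch of the path in which the bonds change. The blind forecast that the transition state would be central holds: judged by how far the bond changes have come, the transition state is central.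

How high is that? The path's own level yields a barrier in electronic energy above the minimum at the reactant end of the path at B3LYP-D3(BJ)/def2-SVP in the gas phase that comes to 84.5 kcal/mol. A single point on the same geometry has a barrier in electronic energy above the minimum at the reactant end of the path at ωB97M-V/def2-TZVP//B3LYP-D3(BJ)/def2-SVP in the gas phase that comes to 86.5 kcal/mol. Regarding the height, the blind forecast of 55.0 kcal/mol for the barrier in electronic energy above the minimum at the reactant end of the path at B3LYP-D3(BJ)/def2-SVP in the gas phase came out 29.5 kcal/mol too low.

Next, the product side of the saddle point, where the thing to watch is the bond between the formyl carbon and the methyl-bearing carbon: at 76% of the stretch of the path in which the bonds change the electronic energy at B3LYP-D3(BJ)/def2-SVP in the gas phase is 60.4 kcal/mol above the minimum at the reactant end of the path, with C2-C3 at 1.57 Å (bond order 0.92), C5-C2 at 1.91 Å (0.37), C7-C3 at 2.51 Å (0.02).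

Which bond goes when? For the two bonds that break, C7-C3 is half changed at 37% of the stretch of the path in which the bonds change, and C5-C2 is half changed at 70% of that stretch. For the new bond, along the path C2-C3 changes before C5-C2. Now the sequence of the two cleavages. The blind forecast that C5-C2 would change before C7-C3 along the path does not hold: along the path C5-C2 lags behind C7-C3. Last item, the shape of the path: the forecast that the path would run in two stages does not hold: the path runs in one stage.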